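Begin with the frontier orbitals of the two molecules in `Clc1ccccc1-[c:3]1nc[cH:9][n:7][n:6]1.CS[C:5]#[CH:2]>>CS[c:5]1[cH:9]cn[c:3](-c2ccccc2Cl)[cH:2]1.[N:7]#[N:6]`. Partner A is `Clc1ccccc1-[c:3]1nc[cH:9][n:7][n:6]1`, which bears C3, N6, N7 and C9, and partner B is `[CH:2]#[C:5]SC`, which bears C2 and C5. The calculation places the HOMO of partner A at -6.4 eV at B3LYP-D3(BJ)/def2-SVP and the LUMO of partner A at -2.2 eV at B3LYP-D3(BJ)/def2-SVP. On the other molecule it finds the HOMO of partner B at -6.2 eV at B3LYP-D3(BJ)/def2-SVP and the LUMO of partner B at -0.1 eV at B3LYP-D3(BJ)/def2-SVP. Which filled orbital faces which empty one across the narrower gap? The gap from the HOMO of partner B to the LUMO of partner A at B3LYP-D3(BJ)/def2-SVP, 4.0 eV, is smaller than the gap from the HOMO of partner A to the LUMO of partner B at B3LYP-D3(BJ)/def2-SVP, 6.3 eV.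

Now to the drawn structures. Partner A is built on a six-membered ring that holds three nitrogen atoms. C3 bears a chlorophenyl group, C9 a hydrogen, and N6 and N7 are neighbours. Partner B is a terminal alkyne, with the methylthio group on C5 and a hydrogen on C2. On the right stands a new six-membered ring with one nitrogen atom, beside dinitrogen. Two bonds form, C3-C2 and C9-C5. Two break, C3-N6 and N7-C9, and N6 and N7 leave as dinitrogen. Do the two new bonds come on at one pace? Do the two breaking bonds keep pace with each other? And what does the climb cost?

The step drawn here, read from left to right, is a Diels-Alder reaction of a triazine or pyridazine with an alkyne in which dinitrogen leaves in the same kinetic step. From the saddle point the path followed at this level leads down to the aromatic ring and dinitrogen; at the bicyclic adduct's geometry, far below the saddle point, it crosses a nearly flat shelf, falling only a little, without stopping at a minimum: on this path cycloaddition and loss of dinitrogen are one step.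

Where do the four bonds stand at the saddle point? The optimised structure has lengths of 2.19 Å for C3-C2 and 2.14 Å for C9-C5 and 1.39 Å for C3-N6 and 1.38 Å for N7-C9 at the transition state. The two bonds that break begin with C3-N6 at 1.35 Å at the reactant end of the path and N7-C9 at 1.33 Å. At the other end come C3-C2 at 1.40 Å at the product end of the path and C9-C5 at 1.41 Å.

How far has each bond travelled? By bond order is meant the Wiberg bond order in the IAO basis, by charge the IAO charge, at B3LYP-D3(BJ)/def2-SVP. Among the new bonds, C3-C2 stands at 24% of its change in bond order at the transition state, and C9-C5 stands at 26% of its change in bond order. Among the breaking bonds, C3-N6 stands at 14% of its change in bond order, and N7-C9 stands at 15% of its change in bond order. How do the members of each pair move along the path? Along the path C9-C5 and C3-C2 change together, and along the path N7-C9 and C3-N6 change together. For the structure as a whole, the four forming and breaking bonds have made 20% of their change in bond order on average at the transition state, and this is an early transition state. The path runs in two stages through a single transition state, with no minimum between them.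

Which way has charge moved, then? Partner B has given up 0.04 e of charge at the transition state, and partner A has taken up 0.04 e of charge at the transition state.

How high is the climb to this point? What follows is electronic energy at ωB97M-V/def2-TZVP on geometries from B3LYP-D3(BJ)/def2-SVP in the gas phase, with each barrier counted from the separated molecules, wherever nothing else is named. The calculation gives a barrier of 20.5 kcal/mol at ωB97M-V/def2-TZVP//B3LYP-D3(BJ)/def2-SVP in the gas phase, in electronic energy, above the separated molecules. What does it cost to bend each partner into shape, and what comes back from their interaction? The 20.1 kcal/mol of electronic energy to distort partner A, the 12.6 kcal/mol of electronic energy to distort partner B and the electronic interaction energy of -16.1 kcal/mol between them add up to the barrier of 16.6 kcal/mol in electronic energy above the separated molecules at B3LYP-D3(BJ)/def2-SVP in the gas phase.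

Where does the step end? It closes with a -104.2 kcal/mol reaction energy at ωB97M-V/def2-TZVP//B3LYP-D3(BJ)/def2-SVP in the gas phase, in electronic energy, between the separate, relaxed molecules of the two sides.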